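`Clc1cccc([C@H:2]2[CH:7]=[CH:8][CH2:1]2)c1`

A meta-chlorophenyl group sits directly on C2, one of the four carbons of the ring in the reaction as drawn, `Clc1cccc([C@H:2]2[CH:7]=[CH:8][CH2:1]2)c1>>Clc1cccc(/[CH:2]=[CH:7]/[CH:8]=[CH2:1])c1`. The step drawn here, read from left to right, is an electrocyclic ring opening of a cyclobutene. The reactant is a cyclobutene with one substituent. Its ring consists of C2, C7, C8 and C1, joined in that order, with C1 bonded back to C2. C2 is the one stereocentre of the molecule, and its four neighbours are a hydrogen, the aryl ring, C7 and C1. C7 and C8 are the two alkene carbons of the ring, and each bears one hydrogen. C1 is a methylene carbon, bonded to C8 and C2. C2 and C1 are both allylic positions, and the two differ in what they carry: C2 has the aryl group, whereas C1 has a second hydrogen in its place. The chlorine stands on the aryl ring, meta to the carbon bonded to C2. Neither the chlorine nor any aryl carbon takes part in the bonds that change. All four of those bonds lie within the four-membered ring of the reactant. C2-C1 breaks. C7-C8 drops to a single bond. C2-C7 rises to a double bond. C8-C1 rises to a double bond. The atom count is the same on both sides of the arrow. What is new in the product is an open chain of four carbons with two double bonds, one at each end of the chain. Its aryl-bearing end is a trans alkene carbon with one hydrogen, and its far end is a terminal methylene group. In this class one molecule passes through the saddle point; level, geometries and harmonic frequencies: B3LYP-D3(BJ)/def2-SVP, gas phase; both barriers count from the reactant at its lowest located minimum. Added here is the change in zero-point energy, the energy that a molecule's vibrations keep even at absolute zero. A correction of -1.6 kcal/mol leads from 27.6 kcal/mol in electronic energy to 26.0 kcal/mol with zero-point energy. 208 reactions counted for the class: a median correction of -1.8 kcal/mol, four in five between -2.1 kcal/mol and -1.6 kcal/mol. For a further reaction of the class: its electronic barrier less 1.8 kcal/mol, margin 0.3 kcal/mol: enough in at least four of five counted reactions. Here: 25.8 kcal/mol with the median correction, 26.0 kcal/mol by the calculation: 0.2 kcal/mol apart, inside the margin.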